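Which bonds change in this step, and what barrier does the calculation give for it? In `CC[N+:6](=[CH2:5])[O-:7].C/[CH:2]=[CH:9]/[N+](=O)[O-]>>CC[N:6]1[CH2:5][C@H:9]([N+](=O)[O-])[C@@H:2](C)[O:7]1`, a nitro group sits on C9 and a methyl group on C2, and an ethyl group sits on N6, the atom between the reacting ends C5 and O7. The step drawn here, read from left to right, is a 1,3-dipolar cycloaddition of a nitrone to an alkene. The nitrone `[CH2:5]=[N+:6]([O-:7])CC` is the dipole: N6 carries a formal positive charge and is double-bonded to the methylene end C5 and single-bonded to O7, which carries a formal negative charge. The alkene `C/[CH:2]=[CH:9]/[N+](=O)[O-]` has its double bond between C2 and C9, with the methyl and nitro groups trans across it. Two bonds form: C5-C9 joins the methylene end to the nitro-bearing carbon, and O7-C2 joins the oxygen to the methyl-bearing carbon. C5-N6 drops to a single bond, and C9-C2 drops to a single bond. The product `CC[N:6]1[CH2:5][C@H:9]([N+](=O)[O-])[C@@H:2](C)[O:7]1` has a five-membered ring of N6, C5, C9, C2 and O7, with no formal charge on N6 or O7. C9 and C2 are stereocentres in it, each drawn with a defined configuration. The transition state is exo, with the nitro group as the reference group, and at the saddle point the reacting atoms form a ring of five atoms. The geometries are those optimised in the gas phase, and a solvent model enters by single-point energies on them; as its zero a barrier has the separated molecules; every barrier here is an electronic energy at B3LYP-D3(BJ)/def2-SVP. In the gas phase this step's barrier is 2.9 kcal/mol; in a conductor-like polarizable continuum model of acetonitrile it is 4.7 kcal/mol: a change of +1.8 kcal/mol. Looking at all 489 counted steps of this class, the same change of medium shifts the barrier by +3.0 kcal/mol in the median, and by +1.6 kcal/mol to +4.4 kcal/mol in eight of ten; this step is one of the counted; it lies within that span. For a further step that belongs to this class, add 3.0 kcal/mol to its barrier in the gas phase to estimate the one in the conductor-like model of acetonitrile; that estimate has a margin of 1.4 kcal/mol, the span's greatest distance from the median; the margin takes up the spread of the shift: how near a continuum model comes to a real solvent is another matter. Carried out on this step, the rule gives 2.9 kcal/mol plus 3.0 kcal/mol, that is 5.9 kcal/mol; the barrier computed in the conductor-like model of acetonitrile is 4.7 kcal/mol, a distance of 1.2 kcal/mol, inside the margin; the barrier in the gas phase, left as it is, lies 1.8 kcal/mol from the value computed in the conductor-like model of acetonitrile.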